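Student: When these two molecules meet, what actually happens to their bonds?

Tutor: Which of the two new bonds changes first along the path? Start from the drawing: `CCC[C:5]#[N+:4][N-:8]C.C/[CH:7]=[N:3]/C>>CCC[C:5]1=[N:4][N:8](C)[C@H:7](C)[N:3]1C`.

As drawn, from left to right, this step is a 1,3-dipolar cycloaddition of a nitrile imine to an imine.

Partner A is `CCC[C:5]#[N+:4][N-:8]C`, which bears N4, C5 and N8, and partner B is `C/[CH:7]=[N:3]/C`, which bears N3 and C7. Partner A is a chain of three atoms, C5, N4 and N8, with a propyl group on C5 and a methyl group on N8. N4 carries the formal positive charge and N8 the formal negative charge. Partner B has a double bond between N3 and C7, with a methyl group on each of these atoms and a hydrogen on C7. In the product, C5, N4, N8, C7 and N3 make up a five-membered ring. Read the bonds off the two sides: C5-N3 forms and N8-C7 forms, so each end of the chain in partner A reaches one atom of partner B. C5-N4 drops to a double bond and N3-C7 drops to a single bond.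

That leaves some open questions. How long are the new bonds at the saddle point? Do they arise along one stretch of path, or does the path pause between them? Which partner hands electrons to the other? How high is the climb, and where does the step end?

Take the saddle point, which has a single imaginary frequency of 283i cm-1. Its geometry shows C5-N3 at 2.15 Å and N8-C7 at 2.46 Å at the transition state. For scale, the path ends with a C5-N3 distance of 1.40 Å at the product end of the path and an N8-C7 distance of 1.46 Å.

How far has each bond come? The charges are IAO charges and the bond orders are of Wiberg's kind, in the IAO basis, at B3LYP-D3(BJ)/def2-SVP. For the bonds being made, the optimised structure has a bond order of 0.26 for C5-N3 at the transition state and a bond order of 0.17 for N8-C7. The bonds carried over from the partners stand at a bond order of 2.07 for C5-N4, a bond order of 1.72 for N3-C7 and a bond order of 1.40 for N4-N8. The two forming bonds have made 20% of their change in bond order on average. This is an early transition state.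

As for the sequence, along the path C5-N3 changes before N8-C7, and the path has a single stage. C5-N3 makes up 83% of the stretching of the two forming bonds in the imaginary mode, and N8-C7 makes up 17% of the stretching of the two forming bonds in the imaginary mode. For the pair, the calculation has a synchronicity of 0.83 at the transition state.

Now the electrons. On the orbitals, the gap from the HOMO of partner A to the LUMO of partner B at B3LYP-D3(BJ)/def2-SVP, 5.8 eV, is smaller than the gap from the HOMO of partner B to the LUMO of partner A at B3LYP-D3(BJ)/def2-SVP, 6.5 eV. At the saddle point itself the partners carry a net charge of -0.01 e on partner A at the transition state and a net charge of 0.01 e on partner B at the transition state.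

Last comes the energy. The setting, unless another is named: electronic energy, ωB97M-V/def2-TZVP//B3LYP-D3(BJ)/def2-SVP, the gas phase, with a barrier measured from the complex of the two partners. The climb to the saddle point comes out as a 9.9 kcal/mol barrier above the complex of the two partners, in electronic energy at ωB97M-V/def2-TZVP//B3LYP-D3(BJ)/def2-SVP in the gas phase. The step ends with a reaction energy that comes to -61.5 kcal/mol between the minima at the two ends of the path, in electronic energy at ωB97M-V/def2-TZVP//B3LYP-D3(BJ)/def2-SVP in the gas phase.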